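I start with what is drawn. One partner is `[H]/[N:4]=[N:8]\C=C`. Its two nitrogens, N4 and N8, share a double bond. N4 carries a hydrogen, N8 carries a vinyl group. The other partner is `C[NH:9][CH2:7][NH2:1]`. Here the methylene carbon C7 sits between two nitrogens. N9 bears a methyl group and a hydrogen. N1 is an amino nitrogen, and H1 is one of its hydrogens.

Now the bookkeeping. The products are `[NH:1]=[CH2:7]` and `C=C[N:8]([NH2:4])[NH:9]C`. H1-N4 forms. N9-N8 forms. N1-H1 breaks. C7-N9 breaks. C7-N1 rises to a double bond, and N8-N4 drops to a single bond. I count the reacting atoms round: N1, H1, N4, N8, N9, C7. They form a ring of six atoms at the transition state.

What would one expect from these structures alone? The forecaster pictured N9 using its lone pair on N8 while C7 lets go of N9. It reasoned that the loosening of C7-N9 would build iminium character on the fragment of C7 and N1. That should make H1 acidic, so the forecaster expected the move of H1 to N4 to come afterwards. The path should therefore show two phases through one saddle point. The forecaster expected the transition state to lie about midway. On the height, the forecaster reasoned that a carbon-nitrogen single bond is given up for a rather weak nitrogen-nitrogen single bond. It thought that the two partners would also need considerable organisation, and it guessed its barrier from that.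

I need my conventions fixed before I walk the path. For the energies, barriers are counted from the complex of the two partners; unless something else is named they are given in electronic energy, in the gas phase, at B3LYP-D3(BJ)/def2-SVP. For the bonds, bond orders are Wiberg bond orders in the IAO basis and charges are IAO charges.

I begin at the reactant end. I want to see where the four forming and breaking bonds stand there. 1% into the stretch of the path in which the bonds change, the electronic energy at B3LYP-D3(BJ)/def2-SVP in the gas phase stands at 9.1 kcal/mol above the complex of the two partners; H1-N4 is 1.93 Å long (bond order 0.07), N9-N8 is 2.36 Å long (0.09), N1-H1 is 1.02 Å long (0.86), C7-N9 is 1.48 Å long (0.95).

Next I go to the top of the profile and look at the same four bonds again. 51% into that stretch the energy stands at 48.1 kcal/mol; H1-N4 is 1.22 Å long (bond order 0.52), N9-N8 is 1.79 Å long (0.57), N1-H1 is 1.39 Å long (0.39), C7-N9 is 1.70 Å long (0.68).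

Where on this stretch does the saddle point lie? The transition state lies at 52% of the stretch of the path in which the bonds change. The blind forecast that the transition state would be central holds: judged by how far the bond changes have come, the transition state is central.

Now the height of it. The path's own top corresponds to a barrier in electronic energy above the complex of the two partners at B3LYP-D3(BJ)/def2-SVP in the gas phase that comes to 48.1 kcal/mol. A single-point energy on the same geometries yields a barrier in electronic energy above the complex of the two partners at ωB97M-V/def2-TZVP//B3LYP-D3(BJ)/def2-SVP in the gas phase that comes to 56.5 kcal/mol. Against the number put down blind, the blind forecast of 33.0 kcal/mol for the barrier in electronic energy above the complex of the two partners at B3LYP-D3(BJ)/def2-SVP in the gas phase was 15.1 kcal/mol too low.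

Then the question of sequence. I take the hydrogen and its two nitrogens: along the path N1-H1 and H1-N4 change together. I add the new nitrogen-nitrogen bond: along the path N9-N8 and H1-N4 change together. That leaves the carbon-nitrogen bond that has to go. C7-N9 is half changed at 61% of the stretch of the path in which the bonds change. At the saddle point itself, N1-H1 is further along than C7-N9 at the transition state. As for the order of that pair along the path, the blind forecast that C7-N9 would change before N1-H1 along the path has the numbers leaning against it: they put N1-H1 ahead, though not by enough on every measure for a firm call.

One matter remains, the number of phases. The forecast that the path would run in two stages does not hold: the path has a single stage.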